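First reaction: `CO[C:12](=N)[O:6]C.C[C:4]#[N:10]>>[H]/N=[C:12](OC)\[N:10]=[C:4](\C)[O:6]C`. Second reaction: `[H]/N=[C:8]([C:9](=C)C)/[CH:3]=[CH:7]/N>>C=[C:9](C)[CH:7](N)[CH:3]=[C:8]=N`.

How do the barrier for acetonitrile pushing into a carbon-oxygen bond of a dimethoxy imine and the barrier for an isopropenyl group moving along a single amino imine chain stand to each other, in electronic energy and then in free energy?

Read the schemes the way you read any scheme: count the atoms on both sides and see what is attached to what. Take the first reaction. The imine partner is built around one carbon, C12. That carbon carries a double bond to a nitrogen bearing a hydrogen, and two methoxy groups, each joined through its oxygen. One of those oxygens is O6, and it is the one that moves. The other partner is acetonitrile, a methyl group on a cyano group, with C4 as the cyano carbon and N10 as the cyano nitrogen.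

Now the product. The methoxy group that was on C12 is bound to C4, and N10 has become the link between the two carbons. C12 keeps its imine nitrogen and its other methoxy group, and C4 keeps its methyl group. Bond by bond, the C12-N10 bond forms and the C4-O6 bond forms. The C12-O6 bond breaks. The C4-N10 bond drops to a double bond: it is a triple bond in the nitrile and a double bond in the product. Four atoms carry all of those changes, C12, O6, C4 and N10, and at the transition state they form a ring of four atoms. Nothing leaves. Every atom of both partners ends up in the one product, an open chain. The cyano group is gone. What is there at the end that was not there at the start is a nitrogen bridge between two carbons, each bearing a methoxy group, one with the imine still on it and the other with the methyl group.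

Now the second reaction, which is one molecule on its own. C8 is an imine carbon, with a double bond to a nitrogen bearing a hydrogen. C8 also carries the isopropenyl group through C9, the carbon that has a methyl group and a double bond to a methylene end. The remaining bond from C8 goes to C3, and C3 has a double bond to C7, which bears an amino group.

In the product the isopropenyl group is on C7. The C8-C9 bond breaks and the C9-C7 bond forms. The C3-C7 bond drops to a single bond, and the C8-C3 bond rises to a double bond. Both of those order changes can be read straight off the drawing. C7 ends up as a saturated carbon bearing the amino group, the isopropenyl group, C3 and its hydrogen. Two double bonds now meet at C8, one to C3 and one to nitrogen. The isopropenyl group keeps its own double bond and its methyl group. The reacting atoms C9, C8, C3 and C7 form a ring of four atoms at the transition state. Reactant and product have the same atoms, rearranged.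

Side by side, the two reactions share a shape. In each, a group crosses from one carbon to another through a ring of four atoms at the transition state: a methoxy group, through its oxygen, in the first reaction, and an isopropenyl group, through its carbon, in the second reaction. The drawings also differ in many ways. The ring in the first reaction is made of two carbons, an oxygen and a nitrogen, and the ring in the second reaction is made of four carbons. The first reaction starts from a triple bond, and the second reaction has none anywhere. The first reaction links two separate skeletons, and the second reaction reshuffles one.

Counting the starting materials in the calculation, two molecules go into the first reaction, one into the second reaction; in neither is a hydrogen among the atoms whose bonds form or break.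

The level is ωB97M-V/def2-TZVP on geometries from B3LYP-D3(BJ)/def2-SVP in the gas phase throughout; the first reaction's barriers are counted from the separated molecules, the second's from the minimum at the reactant end of the path. Temperature 298.15 K; zero-point and thermal terms from a frequency calculation at B3LYP-D3(BJ)/def2-SVP.

The first reaction's barrier in kcal/mol: electronic energy 67.4; with zero-point energy 66.8; enthalpy 66.5; free energy (harmonic, 1 atm) 77.7; free energy (low modes after Grimme, 1 M) 76.3.

The second reaction's barrier in kcal/mol: electronic energy 78.2; with zero-point energy 75.3; enthalpy 75.1; free energy (harmonic, 1 atm) 76.0; free energy (low modes after Grimme, 1 M) 75.7.

Moving the standard state from 1 atm to 1 M lowers the free-energy barrier by 1.9 kcal/mol at 298.15 K (RT ln 24.46) where two molecules become one saddle point, as in the first reaction, and leaves it as it is where one species goes in, as in the second reaction. The low modes' treatment after Grimme moves the first reaction's barrier by +0.5 and the second's by -0.3 kcal/mol in the last step, apart from the standard state.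

In the calculation, with the acetonitrile reaction on one side and the single chain on the other, in electronic energy the second reaction's barrier is the higher by 10.8 kcal/mol; in free energy (low modes after Grimme, 1 M) the two lie within 1.0 kcal/mol of each other: the gap has closed to within that mark.

The first reaction ties acetonitrile to the imine carbon and moves a methoxy group, and the second reaction moves an isopropenyl group along its own chain. Step by step, the first reaction's barrier less the second's changes by +2.3 with zero-point energy, by -0.1 on the way to enthalpy, by +10.3 on the way to free energy and by -1.1 kcal/mol in the last step: together +11.4 kcal/mol, from -10.8 kcal/mol in electronic energy to +0.6 kcal/mol in free energy (low modes after Grimme, 1 M).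

Each of the two ends as one molecule, the first with a new carbon-nitrogen link, the second with its atoms reordered. Of the four steps the step to free energy moves the gap most; the parts of the step to free energy and of the last step have opposite signs.

Taking the acetonitrile reaction and then the chain shift, as computed, from enthalpy to free energy (harmonic, 1 atm) the first reaction's barrier shifts by +11.2 and the second reaction's by +0.9 kcal/mol; 10.3 kcal/mol lies between the two steps, and the higher one is the first reaction's.

Two molecules, the imine and acetonitrile, are one structure at the saddle point. The first reaction: translation +10.7, rotation +4.8, vibrations -4.3 kcal/mol: together the step of +11.2 kcal/mol from enthalpy to free energy (harmonic, 1 atm).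

One molecule, the amino imine, is still one structure at its saddle point. The second reaction's step from enthalpy to free energy (harmonic, 1 atm), +0.9 kcal/mol, by its parts: 0.0 from translation, +0.1 from rotation, +0.8 kcal/mol from vibrations.

For the two reactions as drawn, translation and rotation, the motion of whole molecules, move the first reaction's barrier by +15.5 and the second reaction's by +0.1 kcal/mol: in the first reaction the vibrations give back a part of what the lost motion costs.

In the pair here, one reaction from two molecules and one from a single molecule, the step from enthalpy to free energy is the higher for the reaction from two molecules, as in 100 of 100 pairs of this kind.

At the saddle point the two partners are one structure: what were free motions of two whole molecules are vibrations of one; that costs entropy, and so free energy at 298.15 K.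

Reading each reaction on its own, the step that moves the barrier most is the step from enthalpy to free energy (harmonic, 1 atm) in the first reaction (+11.2 kcal/mol) and the step from electronic energy to electronic energy with zero-point energy in the second (-2.9 kcal/mol).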